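`CO[c:8]1[cH:7][cH:2]o[cH:5]1.N#Cc1cccc([CH:9]=[O:6])c1`

Look at the drawing before anything else. The furan `CO[c:8]1[cH:7][cH:2]o[cH:5]1` carries a methoxy group on C8, and C8 is bonded to C5, one of the two ring carbons that take on a new bond. Its partner is an aldehyde, and with the 3-cyanophenyl group on the carbonyl carbon C9 the reaction is drawn as `CO[c:8]1[cH:7][cH:2]o[cH:5]1.N#Cc1cccc([CH:9]=[O:6])c1>>CO[C:8]1=[CH:7][C@H:2]2O[C@@H:5]1[C@H:9](c1cccc(C#N)c1)[O:6]2`. The other member uses the same furan with `[O:6]=[CH:9]C(F)F`, which puts a difluoromethyl group on C9 and leaves everything else as it was. Two bonds form, C5-C9 and C2-O6, and a new ring closes across the furan. C9-O6 drops to a single bond and C8-C7 rises to a double bond. The one group we changed therefore stands directly on a reacting atom, on C9, which gains a bond to carbon and keeps its oxygen.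

I want three answers from that swap. How high is the barrier with each group? Does the change show up at C5-C9, the bond made at C9 itself, or also at C2-O6, made at the aldehyde oxygen? And where does each reaction end up?

To set the ground for the energies, here the level is ωB97M-V/def2-TZVP//B3LYP-D3(BJ)/def2-SVP in the gas phase, energies are told in electronic energy and a barrier is measured from the separated molecules, save where something else is named. In the calculation, going from the difluoromethyl member to the 3-cyanophenyl member raises the barrier in electronic energy above the separated molecules at ωB97M-V/def2-TZVP//B3LYP-D3(BJ)/def2-SVP in the gas phase by 6.2 kcal/mol, from 11.8 kcal/mol to 18.0 kcal/mol.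

Now to the transition states themselves. In each member the reacting atoms form a ring of six atoms, and each is exo. To follow the bonds, note that the bond orders are of Wiberg's kind, in the IAO basis and the charges are IAO charges, at B3LYP-D3(BJ)/def2-SVP. The bond at the changed carbon comes up for a look, C5-C9, along with the charges on the four atoms that take part in the new bonds. The two members are about the same in the share of its change in bond order that C5-C9 has made, the charge on C5, the charge on C2, the charge on C9 and the charge on O6, all at the transition state.

Then the other new bond, C2-O6: how far has it come in each member? The share of its change in bond order that C2-O6 has made at the transition state of the 3-cyanophenyl member, 40%, is larger than that at the transition state of the difluoromethyl member, 32%. Which bond of each pair is further along? At the transition state of the difluoromethyl member, C5-C9 is further along than C2-O6, and at the transition state of the 3-cyanophenyl member, C2-O6 is less advanced than C5-C9. Seen along the whole path, the transition state is central in both members.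

That leaves the end of the step, the bicyclic product of each member. As computed, the reaction energy in electronic energy between the separate, relaxed molecules of the two sides at ωB97M-V/def2-TZVP//B3LYP-D3(BJ)/def2-SVP in the gas phase for the 3-cyanophenyl member, -3.4 kcal/mol, is higher than that for the difluoromethyl member, -11.4 kcal/mol.

How far does the gap in the barriers hang on the level? In the calculation, the barrier in electronic energy above the separated molecules at B3LYP-D3(BJ)/def2-SVP in the gas phase for the difluoromethyl member, 9.4 kcal/mol, is lower than that for the 3-cyanophenyl member, 17.7 kcal/mol.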